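First look, through the forecaster's eyes: `C[C:9](=[O:1])[C@@H:7](c1ccco1)[SiH:2](C)C>>C/[C:9]([O:1][SiH:2](C)C)=[CH:7]\c1ccco1`. As drawn, from left to right, this step is a 1,3-shift of a silyl group from carbon to oxygen. I read the left side slowly. Si2 sits on C7 and carries two methyl groups and a hydrogen. C7 also carries the furan ring and is joined to C9. C9 is the carbonyl carbon, with O1 on it and a methyl group beside it. Now the right side. Si2 sits on O1, and C7 and C9 share a double bond. The furan ring is still on C7. So Si2-C7 breaks and Si2-O1 forms. C9-O1 drops to a single bond, and C7-C9 rises to a double bond. I fix that and move on.

The forecaster pictured silicon reaching from C7 across to O1 in one concerted motion. The forecaster reasoned that negative charge would build on C7 as Si2-C7 stretched. It reasoned that the furan ring should spread that charge and ease the barrier. It judged that the cyclic transition state would still demand a real climb in free energy. The forecaster reasoned from the end lengths of the two bonds to a value for each at the transition state. It concluded that both bonds would stand roughly midway between their limits, so the transition state should be central.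

Now I turn to the calculation, geometry ahead of energy. It locates a saddle point with a single imaginary frequency of 359i cm-1. The path has a single stage.

I take the breaking bond now. The optimised reactant has an Si2-C7 distance of 1.94 Å at the reactant end of the path. The stretched bond comes to an Si2-C7 distance of 2.29 Å at the transition state. The forecast of 2.30 Å for Si2-C7 is 0.01 Å longer than the calculated value and counts as a hit.

Next, the forming bond. The computed product has an Si2-O1 distance of 1.69 Å at the product end of the path. Going back along the path, I land on an Si2-O1 distance of 1.98 Å at the transition state. The forecast of 1.95 Å for Si2-O1 is 0.03 Å shorter than the calculated value and counts as a hit.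

Lengths done. I want bond orders next. The bond orders are of Wiberg's kind, in the IAO basis and the charges are IAO charges, at B3LYP-D3(BJ)/def2-SVP. The two bonds at silicon carry a bond order of 0.36 for Si2-C7 at the transition state and a bond order of 0.41 for Si2-O1. The carbon-carbon-oxygen backbone shows a bond order of 1.29 for C7-C9 and a bond order of 1.40 for C9-O1.

How far have the bonds come? Si2-C7 has covered 55% of the way to its product bond order. Si2-O1 has covered 52% of the way to its product bond order. The two forming and breaking bonds have made 54% of their change in bond order on average. Si2-C7 and Si2-O1 are about equally far along at the transition state. I also check the motion in the imaginary mode. Of the stretching of the two forming and breaking bonds in the imaginary mode, Si2-C7 makes up 58%. Of the stretching of the two forming and breaking bonds in the imaginary mode, Si2-O1 makes up 42%. On the look of the transition state, the blind forecast that the transition state would be central holds: the transition state is central.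

That leaves the energy. Unless something else is named, an energy here is a free energy (low modes after Grimme, 1 atm) at ωB97M-V/def2-TZVP on geometries from B3LYP-D3(BJ)/def2-SVP in the gas phase, and a barrier is counted from the minimum at the reactant end of the path. The step as a whole carries a reaction energy in free energy (low modes after Grimme, 1 atm) between the minima at the two ends of the path at ωB97M-V/def2-TZVP//B3LYP-D3(BJ)/def2-SVP in the gas phase that comes to -10.4 kcal/mol. Now I need the climb, and the calculation has a barrier of 26.4 kcal/mol in free energy (low modes after Grimme, 1 atm) above the minimum at the reactant end of the path at ωB97M-V/def2-TZVP//B3LYP-D3(BJ)/def2-SVP in the gas phase. The blind forecast of 30.0 kcal/mol for the barrier in free energy (low modes after Grimme, 1 atm) above the minimum at the reactant end of the path at ωB97M-V/def2-TZVP//B3LYP-D3(BJ)/def2-SVP in the gas phase lies 3.6 kcal/mol over the calculated value.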